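Exam question: follow the step `O=[C:1]=[C:8](F)F.CC(C)(Br)[C:4]#[CH:7]>>CC(C)(Br)[C:4]1=[CH:7][C:8](F)(F)[C:1]1=O` from its reactant end along its path, and state where the transition state lies, how high it stands and in what order the new bonds form.

Answer. The reactant end holds two separate molecules, each as drawn. One is `O=[C:1]=[C:8](F)F`: C1 carries the oxygen atom and a double bond to C8, and C8 carries two fluorine atoms. The other is `CC(C)(Br)[C:4]#[CH:7]`: C4 and C7 share a triple bond, C7 carries one hydrogen atom, and C4 is attached to a carbon that bears a bromine atom and two methyl groups.

As drawn, from left to right, this step is a [2+2] cycloaddition of a ketene with an alkyne to a cyclobutenone.

The drawn product holds a four-membered ring. Its atoms are C1, C4, C7 and C8. Reading the two sides against each other, C8-C7 forms and C1-C4 forms, so two new carbon-carbon bonds must appear. C8-C1 drops to a single bond, and C4-C7 drops to a double bond. The oxygen atom stays on C1, the two fluorine atoms stay on C8, and the carbon bearing the bromine stays on C4. Those are the changes as drawn; what the structures leave open is how the path carries them out.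

With that, the energies and bond orders can come in. Unless the sentence names something else, read every energy as electronic energy at B3LYP-D3(BJ)/def2-SVP in the gas phase and every barrier as measured from the complex of the two partners. The charges are IAO charges and the bond orders are of Wiberg's kind, in the IAO basis.

How far apart are C8 and C7, and C1 and C4, at the point near the reactant end of the stretch? The point at 1% of the stretch of the path in which the bonds change has an electronic energy at B3LYP-D3(BJ)/def2-SVP in the gas phase of 4.8 kcal/mol above the complex of the two partners, with 2.87 Å for C8-C7 (bond order 0.02), 2.41 Å for C1-C4 (0.10).

Where does the transition state lie? The transition state lies at 20% of the stretch of the path in which the bonds change.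

How high does it stand? The calculation gives a barrier of 8.1 kcal/mol at B3LYP-D3(BJ)/def2-SVP in the gas phase, in electronic energy, above the complex of the two partners. Beside it stands a barrier of 10.2 kcal/mol at ωB97M-V/def2-TZVP//B3LYP-D3(BJ)/def2-SVP in the gas phase, in electronic energy, above the complex of the two partners.

How far have C1-C4 and C8-C7 come there, taken as a pair? The two forming bonds have made 22% of their change in bond order at the transition state, on average: by that measure (under 40% early, over 60% late) it is early; where it lies on the way, in per cent of the stretch, is another measure. And which of the two has come further? C1-C4 is further along than C8-C7 at the transition state.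

Do the two bonds change together or one after the other? Along the path C1-C4 changes before C8-C7. In numbers, C1-C4 reaches half of its change at 25% of the stretch of the path in which the bonds change, and C8-C7 reaches half of its change at 66% of that stretch.

The bonds to look at now are C8-C7 and C1-C4. The point at 50% of the stretch of the path in which the bonds change has an electronic energy at B3LYP-D3(BJ)/def2-SVP in the gas phase of 3.0 kcal/mol above the complex of the two partners, with 2.50 Å for C8-C7 (bond order 0.34), 1.57 Å for C1-C4 (0.77). The point at 50% of that stretch is not the path's end: its energy stands 73.2 kcal/mol above the minimum at the product end of the path. For the whole step, the calculation finds a reaction energy of -70.2 kcal/mol at B3LYP-D3(BJ)/def2-SVP in the gas phase, in electronic energy, between the minima at the two ends of the path.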